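`C=[C:6]1NC(=O)[CH:8]1/[N:3]=[N:2]/C`

What happens to the bonds in this step, and how high is its barrier?

At the saddle point the reacting atoms N2, N3, C8 and C6 form a ring of four atoms, and the reaction as drawn is `C=[C:6]1NC(=O)[CH:8]1/[N:3]=[N:2]/C>>C=[C:6]1NC(=O)[CH:8]=[N:3][N:2]1C`. What changes in this step is this: a carbon-nitrogen bond forms, a carbon-carbon bond breaks, a carbon-nitrogen single bond becomes a double bond and a nitrogen-nitrogen double bond becomes a single bond; the class of this step holds steps that start from one molecule, taken from a public data set and computed anew, that share one pattern of such changes with it. The class takes in which changing bonds share an atom and leaves out all else in a structure; in size the members go up to 10 non-hydrogen atoms.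

The reactant is a four-membered lactam whose ring holds C6, C8, the carbonyl carbon and a nitrogen that bears hydrogen. C6 carries an exocyclic methylene group and is bonded to that ring nitrogen and to C8. C8 carries one hydrogen and the azo group, in which N3 is bonded to C8, N2 bears a methyl group, and a double bond joins N3 and N2. In the step the N2-C6 bond forms and the C6-C8 bond breaks. C8-N3 rises to a double bond, and N2-N3 drops to a single bond. The product has a six-membered ring of C6, the ring nitrogen, the carbonyl carbon, C8, N3 and N2. C6 now bears N2 in place of C8, N2 is bonded to C6, N3 and its methyl carbon, and C8 bears one hydrogen and the double bond to N3.

Measured from the minimum at the reactant end of the path, the two barriers share one level, B3LYP-D3(BJ)/def2-SVP in the gas phase, which also gave geometries and harmonic frequencies; in this class one molecule passes through the saddle point. A barrier with zero-point energy is the electronic barrier plus the change in the energy that vibrations retain at absolute zero. The electronic barrier of this step, 50.5 kcal/mol, becomes 48.9 kcal/mol with zero-point energy: the correction amounts to -1.6 kcal/mol. Among 31 steps of this class the correction runs from -2.9 kcal/mol to -1.4 kcal/mol in four cases of five, with -2.1 kcal/mol as its median; the step told here lies inside that range. An estimate for a further step of the class: its electronic barrier with 2.1 kcal/mol taken off, give or take 0.8 kcal/mol; at least four counted steps in five bear that out. Applied here the rule yields 48.4 kcal/mol, the calculation 48.9 kcal/mol; that leaves 0.5 kcal/mol, which is inside the margin.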